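In `COC(=O)[C:6]#[N+:7][N-:2]C` an ester group sits on C6, at one end of the chain C6, N7, N2, and a methyl group sits on N2, at the other end. In `CC(=O)[N:9]=[C:4]=[S:3]` the carbon C4 stands between S3, which carries nothing further, and N9, which carries an acetyl group. The reaction as drawn is `COC(=O)[C:6]#[N+:7][N-:2]C.CC(=O)[N:9]=[C:4]=[S:3]>>COC(=O)[c:6]1[n:7][n:2](C)/[c:4](=[N:9]\C(C)=O)[s:3]1`.

As drawn, from left to right, this step is a 1,3-dipolar cycloaddition of a nitrile imine to an isothiocyanate.

Which bonds must change? Two bonds form, C6-S3 and N2-C4, while S3-C4 drops to a single bond and C6-N7 drops from a triple to a double bond in the same step. The drawn product has a five-membered ring of C6, N7, N2, C4 and S3, with N9 and its acetyl group outside the ring.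

How high is the pass on the way to this ring, and what does that height depend on? From which starting point is it counted, and what becomes of it on the same geometries with another method?

Here the level is ωB97M-V/def2-TZVP//B3LYP-D3(BJ)/def2-SVP in the gas phase, energies are told in electronic energy and a barrier is measured from the separated molecules, save where something else is named. For the saddle point of this step, the calculation finds a barrier that comes to 9.2 kcal/mol above the separated molecules, in electronic energy at ωB97M-V/def2-TZVP//B3LYP-D3(BJ)/def2-SVP in the gas phase.

Is the pair of separated molecules the one possible zero of the count? The two partners also form a complex at the reactant end of the path, and that minimum is a starting point of its own. The same saddle point carries a barrier that comes to 16.0 kcal/mol above the complex of the two partners, in electronic energy at ωB97M-V/def2-TZVP//B3LYP-D3(BJ)/def2-SVP in the gas phase. Counted from the complex of the two partners the barrier in electronic energy at B3LYP-D3(BJ)/def2-SVP in the gas phase is 9.9 kcal/mol higher than counted from the separated molecules. Keep basis-set superposition in mind: with a double-zeta basis, partners that sit close use each other's basis functions, so the complex and the saddle point both come out a few kcal/mol too low relative to the separated molecules.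

What happens when the structures stay as they are and the energy method changes? With the saddle point and the minima on both sides kept as optimised at B3LYP-D3(BJ)/def2-SVP, the barrier in electronic energy above the separated molecules in the gas phase comes to 3.2 kcal/mol at B3LYP-D3(BJ)/def2-SVP, 8.8 kcal/mol at M06-2X/6-311+G(d,p), 7.8 kcal/mol at ωB97X-D/def2-SVP and 9.2 kcal/mol at ωB97M-V/def2-TZVP.

Each of two of these values can be set against the value at the level of the geometry. From B3LYP-D3(BJ)/def2-SVP to M06-2X/6-311+G(d,p)//B3LYP-D3(BJ)/def2-SVP the barrier, counted from the separated molecules, rises by 5.6 kcal/mol; both barriers are in electronic energy in the gas phase. In the same way, from B3LYP-D3(BJ)/def2-SVP to ωB97X-D/def2-SVP//B3LYP-D3(BJ)/def2-SVP the barrier, counted from the separated molecules, rises by 4.6 kcal/mol; both barriers are in electronic energy in the gas phase.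

Where does the step lead, once the ring is closed? The path ends in `COC(=O)[c:6]1[n:7][n:2](C)/[c:4](=[N:9]\C(C)=O)[s:3]1`.

The step has a reaction energy of -60.7 kcal/mol between the minima at the two ends of the path, in electronic energy at ωB97M-V/def2-TZVP//B3LYP-D3(BJ)/def2-SVP in the gas phase.

The path shows a reaction energy of -51.3 kcal/mol between the minima at the two ends of the path, in electronic energy at B3LYP-D3(BJ)/def2-SVP in the gas phase.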